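How do I read two reactions side by side when they share no molecule at all?

Begin with the drawings, and read them slowly: `N#[C:12][CH2:2][C:9]1([OH:6])CC1>>C1C[C:9]1=[CH2:2].N#[C:12][OH:6]` is the first reaction and `N[CH:10](N)[CH2:1][O:4][NH2:7]>>[H]/[N:7]=[O+:4]/[CH2-:1].N[CH2:10]N` is the second reaction. Each arrow has one molecule on its left and two on its right, and every label marks an atom that takes part in the change. Stay with the first reaction for now.

What goes in is a three-membered carbon ring. One ring carbon, C9, bears a hydroxyl group through O6, and it also bears a two-carbon arm: a methylene carbon, C2, joined to C12, the carbon of a cyano group. The two other ring carbons carry no labels, and they pass through the arrow untouched. Count the hydrogens off the drawing: two on C2, two on each unlabelled ring carbon and one on O6, seven in all. Now look to the right of the arrow. The ring is still there, and C9 is joined to C2 by a double line, with C2 a methylene end outside the ring. The other product keeps C12 with its triple bond to nitrogen, and the one remaining bond of C12 goes to O6, which keeps its hydrogen.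

Now the list of changes. O6-C12 forms. C2-C12 breaks. O6-C9 breaks. C9-C2 rises to a double bond. Check the bonds atom by atom and the four changes belong to one another: C12 gives up C2 and takes O6 in its place, O6 trades C9 for C12, and C9 and C2, each left one bond short, share an extra bond between them. The hydroxyl group has moved from C9 to the cyano carbon, and the cyano group has left the rest of the molecule with it. What is there at the end that was not there at the start is a carbon-carbon double bond beside the ring and a hydroxyl group on the cyano carbon. The four atoms O6, C9, C2 and C12 form a ring at the transition state. The calculation treats all of it as one reaction step, from the single reactant through a saddle point to the two products.

The level is ωB97M-V/def2-TZVP on geometries from B3LYP-D3(BJ)/def2-SVP in the gas phase throughout; each barrier is counted from the minimum at the reactant end of the path. A frequency calculation at B3LYP-D3(BJ)/def2-SVP gives the zero-point and thermal terms; the temperature is 298.15 K. From electronic energy to free energy, the first reaction's barrier in kcal/mol reads 93.0 (electronic energy), 90.0 (zero-point energy added), 89.9 (enthalpy), 90.2 (free energy, harmonic, 1 atm), 90.1 (free energy, low modes after Grimme, 1 M).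

Now the second reaction, and again begin with what goes in. Its molecule is an open chain with no ring anywhere. C10 bears two amino groups and one hydrogen. C10 is also joined to a methylene carbon, C1, and C1 is joined to O4. O4 in turn is joined to N7, the nitrogen of a terminal amino group, and H7 is one of the two hydrogens on N7. Counting again gives two on N7, two on C1, one on C10 and four on the two amino groups at C10, nine in all.

To the right of the arrow the molecule has come apart between C10 and C1. One product keeps C10 with both amino groups, and the former H7 now sits on C10 in the place that C1 had. The other product is a fragment running N7, O4, C1; it is drawn with a double line between N7 and O4, a formal plus on O4 and a formal minus on C1, and it keeps one hydrogen on N7 and two on C1.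

Here is the list again. C10-H7 forms. C10-C1 breaks. N7-H7 breaks. H7 crosses from N7 at one end of the chain to C10 at the other, and the chain parts between C10 and C1 in the same step. At the end there is a carbon with two amino groups and two hydrogens, and beside it a fragment with formal charges that the starting molecule did not have. Computed, this change too is one reaction step.

From electronic energy to free energy, the second reaction's barrier in kcal/mol reads 92.7 (electronic energy), 86.9 (zero-point energy added), 87.1 (enthalpy), 86.3 (free energy, harmonic, 1 atm), 86.5 (free energy, low modes after Grimme, 1 M).

Read the left of each arrow again, the cyano alcohol in one drawing and the aminooxy chain in the other. A move of the standard state from 1 atm to 1 M changes neither free-energy barrier: one species goes in and one saddle point comes out in each reaction. Apart from the standard state, the last step moves the first reaction's barrier by about -0.1 and the second's by about +0.3 kcal/mol: the low modes' treatment after Grimme.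

Now lay the two drawings next to each other. Each reaction starts from one neutral molecule and ends as two products. In each, one bond forms and two break, and one of the two that break joins carbon to carbon. What moves is a different atom: in the first reaction the hydroxyl oxygen goes from one carbon to another, and in the second reaction a hydrogen goes from nitrogen to carbon. The cyano alcohol has a ring and one nitrogen, the aminooxy chain has no ring and three nitrogens, and each has one oxygen. One right-hand side is free of formal charges, and the other has a fragment that carries them.

For the cyano alcohol and the aminooxy chain, in the second reaction a hydrogen is among the atoms whose bonds form or break, in the first reaction none is; both start from one molecule and end as more than one; the two are paired because their electronic barriers lie within 5.0 kcal/mol, their heavy atoms within three, they share no molecule and are not of one class. The two barriers, within 1.0 kcal/mol of each other in electronic energy, lie 3.6 kcal/mol apart in free energy (low modes after Grimme, 1 M), the first reaction's the higher. Zero-point energy changes the first reaction's barrier less the second's by +2.8, the step to enthalpy by -0.3, the step to free energy by +1.1 and the last step by -0.3 kcal/mol: +3.3 kcal/mol in all, from +0.3 kcal/mol in electronic energy to +3.6 kcal/mol in free energy (low modes after Grimme, 1 M); a plus raises the first reaction's barrier against the second's. The largest of the four parts is that of zero-point energy; among pairs of this kind (a hydrogen at the changing bonds in one reaction alone; both from one molecule to more than one) drawn as this one is, computed alike, in which one step leads at all, it is that step in 81 of every 100. With zero-point energy the second reaction's barrier changes by -5.8 and the first reaction's by -3.0 kcal/mol: the lower step, by 2.8 kcal/mol, is the second reaction's.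

N7-H7, which breaks, sits on the terminal nitrogen joined to O4, at the other end of the chain from C10. The first reaction has seven modes above 2,500 cm-1 in the reactant and seven at the saddle point; the second has nine and eight; in both the first count equals the number of bonds to hydrogen atoms; N7-H7, the one bond to hydrogen that breaks in the second reaction, stands beside one such mode that is missing at its saddle point; the first reaction has no bond to hydrogen that breaks and keeps every such mode. Between the bonds to hydrogen drawn in each reaction and everything else, the first reaction's zero-point step has -0.3 from the modes above 2,500 cm-1 and -2.7 kcal/mol from all other modes together, the second's -4.6 and -1.2 kcal/mol: the part of the modes above 2,500 cm-1 is the lower in the second reaction, by 4.3 kcal/mol. With the cyano alcohol and the aminooxy chain back in view, in this pair, as in 82 of 100 of its kind, the lower zero-point step is that of the reaction with a hydrogen among the atoms whose bonds form or break; here every pair of the kind is counted, whichever step leads, and only the two zero-point steps are compared. The modes above 2,500 cm-1 are the stretches of the bonds to hydrogen; in the second reaction the hydrogen whose bond breaks has no such stretch at the saddle point, and that stretch's zero-point energy comes off the barrier; the modes above 2,500 cm-1 put 4.3 kcal/mol between the two zero-point steps, and all other modes together take back 1.5 kcal/mol of it.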